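`[H]/N=[CH:9]\[O:1]C.C[CH2:2]C`

In the first molecule as drawn, C9 is an imine carbon: it bears one hydrogen, a double bond to a nitrogen that carries its own hydrogen, and O1, and O1 carries a methyl group. The second molecule is propane, and C2 is its central carbon, with two methyl groups, H2 and one further hydrogen: `[H]/N=[CH:9]\[O:1]C.C[CH2:2]C>>[H]/N=[CH:9]\[CH:2](C)C.C[OH:1]`. This step is classed by the bonds that change in it: a carbon-carbon bond forms, a hydrogen-oxygen bond forms, a carbon-hydrogen bond breaks and a carbon-oxygen bond breaks; the other members are steps that start from two molecules, taken from a public data set and computed anew, that share this pattern. Of a structure only the changing bonds, and which of them have an atom in common, decide on membership; 10 non-hydrogen atoms is the largest member's size. The labels name the four changes. C9-O1 breaks, which parts the methoxy oxygen from the imine carbon, and C2-H2 breaks, which takes one of the two hydrogens off the central carbon of propane. C2-C9 forms between these two carbons, and H2-O1 forms on the oxygen. Each of the four atoms C2, C9, O1 and H2 stands in two of the changing bonds, and at the saddle point they form a ring of four atoms. Each molecule brings two of these atoms: C9 and O1 come from the first, C2 and H2 from propane. In the products, C9 bears C2, the central carbon of an isopropyl group, in place of O1, and O1 bears the former H2 beside its methyl group, as the oxygen of methanol. Barriers from the separated molecules, in electronic energy, in the gas phase, on geometries optimised at B3LYP-D3(BJ)/def2-SVP. +6.0 kcal/mol: by so much this step's barrier moves from B3LYP-D3(BJ)/def2-SVP, 81.7 kcal/mol, to ωB97M-V/def2-TZVP, 87.7 kcal/mol. That move has a median of +6.3 kcal/mol in its class (72 steps computed alike) and runs from +4.5 kcal/mol to +8.4 kcal/mol in eight of ten: this step lies inside that span. Take the barrier at B3LYP-D3(BJ)/def2-SVP of a next step computed alike and add the median of its class; the barrier at ωB97M-V/def2-TZVP should lie within 2.1 kcal/mol of that: it held in eight of ten or more of these steps. With nothing added this step's barriers at B3LYP-D3(BJ)/def2-SVP and at ωB97M-V/def2-TZVP lie 6.0 kcal/mol apart; adding the median gives 88.0 kcal/mol and leaves 0.3 kcal/mol: within the allowance. This step is itself among the 72 steps counted.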